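Here is the step for today, so read it with me: `CS[C:5]([O:8][CH2:9][C:7](c1ccc([N+](=O)[O-])cc1)=[CH2:2])=[S:3]>>CS[C:5](=[O:8])[S:3][CH2:2][C:7](c1ccc([N+](=O)[O-])cc1)=[CH2:9]`. What strikes somebody who has only these structures in front of them? The forecaster reasoned that the exchange of bonds should pay well: a carbon-sulfur double bond and a carbon-oxygen single bond would be traded for a carbon-oxygen double bond and a carbon-sulfur single bond.

Now read the labels for yourself. S3 is the thiocarbonyl sulfur on C5, O8 links C5 to the methylene carbon C9, and C7 carries the nitrophenyl group and the double bond to C2. The methylthio group also sits on C5. You can see that the bond S3-C2 forms and that O8-C9 breaks. C5-O8 rises to a double bond, and S3-C5 drops to a single bond. At the other end of the chain, C9-C7 rises to a double bond, and C7-C2 drops to a single bond. The step drawn here, read from left to right, is a concerted [3,3] rearrangement of an O-allylic thiono compound to the S-allylic thiolo compound. At the transition state the reacting atoms form a ring of six atoms, and its shape is a boat: they lie roughly as in the boat form of cyclohexane, not as in its chair form.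

What would you forecast from that? The forecaster assumed a barrier in the range of allylic rearrangements of heteroatom esters, and it reasoned that the boat should raise that barrier. It expected neither the nitrophenyl group nor the methylthio group to change the character of the step much. The forecaster expected O8-C9 to be stretched but still holding. It expected S3-C2 to stay long, because it reasoned that a large sulfur atom would bond at a long distance. The forecaster concluded that such a strong driving force should put the transition state on the reactant side, and that the transition state should be early.

Now open the calculation. How high is the climb? The level is ωB97M-V/def2-TZVP//B3LYP-D3(BJ)/def2-SVP in the gas phase and the energies are given in electronic energy, unless something else is named; a barrier is counted from the reactant at its lowest located minimum. In the calculation, on the geometries optimised at B3LYP-D3(BJ)/def2-SVP, the saddle point's and those of the minima on both sides, the barrier in electronic energy above the reactant at its lowest located minimum in the gas phase comes to 23.8 kcal/mol at B3LYP-D3(BJ)/def2-SVP, 22.9 kcal/mol at B3LYP-D3(BJ)/6-31G(d), 22.8 kcal/mol at B3LYP-D3(BJ)/def2-TZVP, 30.1 kcal/mol at ωB97X-D/def2-SVP and 29.6 kcal/mol at ωB97M-V/def2-TZVP. The blind forecast of 31.0 kcal/mol for the barrier in electronic energy above the reactant at its lowest located minimum at ωB97M-V/def2-TZVP//B3LYP-D3(BJ)/def2-SVP in the gas phase was 1.4 kcal/mol too high, which counts as a hit. And the two ends of the step? Between them stands a reaction energy of -13.5 kcal/mol in electronic energy between the separate, relaxed molecules of the two sides at ωB97M-V/def2-TZVP//B3LYP-D3(BJ)/def2-SVP in the gas phase.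

Turn next to the saddle point itself, which has a single imaginary frequency of 447i cm-1. Which motion does that mode carry? O8-C9 makes up 79% of the stretching of the two forming and breaking bonds in the imaginary mode, and S3-C2 makes up 21% of the stretching of the two forming and breaking bonds in the imaginary mode.

Take the breaking bond, where you have O8-C9 measuring 1.43 Å at the reactant end of the path, then O8-C9 measuring 1.88 Å at the transition state. The forecast of 1.98 Å for O8-C9 was 0.10 Å too long, which counts as a hit. What about the new bond? You have S3-C2 measuring 1.84 Å at the product end of the path, and over at the saddle geometry of the step you have S3-C2 measuring 2.50 Å at the transition state. The forecast of 2.55 Å for S3-C2 was 0.05 Å too long, which counts as a hit.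

How far have the bonds come? By bond order is meant the Wiberg bond order in the IAO basis, by charge the IAO charge, at B3LYP-D3(BJ)/def2-SVP. Around the ring you find S3-C2 with a bond order of 0.36 at the transition state and O8-C9 with a bond order of 0.44. The heteroatom side shows C5-O8 with a bond order of 1.42 and S3-C5 with a bond order of 1.36. The carbon side shows C9-C7 with a bond order of 1.31 and C7-C2 with a bond order of 1.45. S3-C2 stands at 37% of its change in bond order, and O8-C9 stands at 52% of its change in bond order. On average the two forming and breaking bonds stand at 45% of their change in bond order. The pair shows a synchronicity of 0.83 at the transition state, and along the path the bonds change in one stage. So where on the path does the saddle point stand? The blind forecast that the transition state would be early does not hold: the transition state is central.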